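`Fc1c(F)c(F)c([C:6]#[CH:2])c(F)c1F.C[S:5][OH:4]`

On the board we have a carbon-carbon triple bond with a ring bearing five fluorines on C6 and a single hydrogen on C2. Its partner has a methyl group on S5, and S5 is joined to O4, which holds H4: `Fc1c(F)c(F)c([C:6]#[CH:2])c(F)c1F.C[S:5][OH:4]>>C[S@:5]([C:6](c1c(F)c(F)c(F)c(F)c1F)=[CH2:2])=[O:4]`. Reading across the arrow, C2-H4 forms, C6-S5 forms and O4-H4 breaks. S5 keeps its methyl group and O4 stays on S5. C2 now carries two hydrogens, and C6 keeps the ring.

As drawn, from left to right, this step is a syn addition of a sulfenic acid to an alkyne over five centres, giving the vinyl sulfoxide.

Let us ask what we mean when we name one number for this step. How high is the saddle point between these two ends? How far does that height move with the kind of energy we count, and with the level we use? And what happens when we change the medium?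

We need a convention before we can talk about heights. Unless something else is named, an energy here is an electronic energy at ωB97M-V/def2-TZVP on geometries from B3LYP-D3(BJ)/def2-SVP in the gas phase, and a barrier is counted from the separated molecules. On that footing, the calculation finds a barrier of 12.6 kcal/mol in electronic energy above the separated molecules at ωB97M-V/def2-TZVP//B3LYP-D3(BJ)/def2-SVP in the gas phase.

Now we leave the bare electronic energy and take the other kinds one at a time. The next entry on the board is a barrier of 10.7 kcal/mol in electronic energy with zero-point energy above the separated molecules at ωB97M-V/def2-TZVP//B3LYP-D3(BJ)/def2-SVP in the gas phase. Then comes a barrier of 10.3 kcal/mol in enthalpy above the separated molecules at ωB97M-V/def2-TZVP//B3LYP-D3(BJ)/def2-SVP in the gas phase. For free energy we write down a barrier of 22.1 kcal/mol in free energy (harmonic, 1 atm) above the separated molecules at ωB97M-V/def2-TZVP//B3LYP-D3(BJ)/def2-SVP in the gas phase. Switching the standard state gives a barrier of 20.2 kcal/mol in free energy (harmonic, 1 M) above the separated molecules at ωB97M-V/def2-TZVP//B3LYP-D3(BJ)/def2-SVP in the gas phase.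

The soft vibrations need a word of their own. In the treatment of low modes after Grimme, each vibration's entropy lies between that of a harmonic oscillator and that of a free rotor, the softer the vibration, the closer to the rotor, while zero-point energy and enthalpy stay harmonic. That treatment yields a barrier of 23.4 kcal/mol in free energy (low modes after Grimme, 1 atm) above the separated molecules at ωB97M-V/def2-TZVP//B3LYP-D3(BJ)/def2-SVP in the gas phase. With the other standard state, we note a barrier of 21.5 kcal/mol in free energy (low modes after Grimme, 1 M) above the separated molecules at ωB97M-V/def2-TZVP//B3LYP-D3(BJ)/def2-SVP in the gas phase.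

What if we keep the geometries and change only the level? With the saddle point and the minima on both sides kept as optimised at B3LYP-D3(BJ)/def2-SVP, the barrier in electronic energy above the separated molecules in the gas phase comes to 5.7 kcal/mol at B3LYP-D3(BJ)/def2-SVP, 13.2 kcal/mol at B3LYP/6-31G(d), 13.6 kcal/mol at M06-2X/def2-TZVP, 14.9 kcal/mol at ωB97X-D/6-311+G(d,p) and 12.6 kcal/mol at ωB97M-V/def2-TZVP. Now we measure each one against the level that made the geometries. Taking them in turn, with B3LYP-D3(BJ)/def2-SVP as the reference, B3LYP/6-31G(d)//B3LYP-D3(BJ)/def2-SVP gives a barrier, counted from the separated molecules, that is 7.5 kcal/mol higher, in electronic energy in the gas phase. Next on the board, with B3LYP-D3(BJ)/def2-SVP as the reference, M06-2X/def2-TZVP//B3LYP-D3(BJ)/def2-SVP gives a barrier, counted from the separated molecules, that is 7.9 kcal/mol higher, in electronic energy in the gas phase. For the third, with B3LYP-D3(BJ)/def2-SVP as the reference, ωB97X-D/6-311+G(d,p)//B3LYP-D3(BJ)/def2-SVP gives a barrier, counted from the separated molecules, that is 9.2 kcal/mol higher, in electronic energy in the gas phase.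

Last we turn to the medium, one solvent at a time, with two continuum models for each. For the first solvent, at B3LYP-D3(BJ)/def2-SVP, in electronic energy, a conductor-like polarizable continuum model of toluene in place of the gas phase raises the barrier, counted from the separated molecules, by 1.7 kcal/mol. With its second model, at B3LYP-D3(BJ)/def2-SVP, in electronic energy, the SMD (solvation model based on density) continuum model of toluene in place of the gas phase raises the barrier, counted from the separated molecules, by 1.6 kcal/mol. For the other solvent, at B3LYP-D3(BJ)/def2-SVP, in electronic energy, a conductor-like polarizable continuum model of acetonitrile in place of the gas phase raises the barrier, counted from the separated molecules, by 2.8 kcal/mol. Its second model tells us that at B3LYP-D3(BJ)/def2-SVP, in electronic energy, the SMD (solvation model based on density) continuum model of acetonitrile in place of the gas phase raises the barrier, counted from the separated molecules, by 2.6 kcal/mol.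

Where does the step lead?

This step has a reaction energy in electronic energy between the minima at the two ends of the path at B3LYP-D3(BJ)/def2-SVP in the gas phase that comes to -17.1 kcal/mol.

It also has a reaction energy in electronic energy between the minima at the two ends of the path at ωB97M-V/def2-TZVP//B3LYP-D3(BJ)/def2-SVP in the gas phase that comes to -25.1 kcal/mol.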